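The ring of `CCOC(=O)[C:3]1=[C:9](C)[C:1](=[O:4])[C:7](=[O:8])[O:2]1` has five members: O2, C3, C9, C1 and C7. An ethyl ester group sits on C3 and a methyl group on C9, with a double bond between those two carbons. C1 carries the carbonyl oxygen O4; C7 carries the carbonyl oxygen O8 and stands between C1 and the ring oxygen O2.

What becomes of this ring? The step as drawn is `CCOC(=O)[C:3]1=[C:9](C)[C:1](=[O:4])[C:7](=[O:8])[O:2]1>>CCOC(=O)[C:3]([C:9](C)=[C:1]=[O:4])=[O:2].[C-:7]#[O+:8]`. The step drawn here, read from left to right, is a loss of carbon monoxide from a furan-2,3-dione to an alpha-oxoketene.

Which bonds go, and what takes their place? O2-C7 breaks and C7-C1 breaks, in the same step, and C7 departs with O8 as carbon monoxide. O2-C3 rises to a double bond, C1-C9 rises to a double bond, C7-O8 rises to a triple bond, and C9-C3 drops to a single bond.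

How high is the saddle point of this step? The saddle point and the minima on both sides were optimised at B3LYP-D3(BJ)/def2-SVP. The level is B3LYP-D3(BJ)/def2-SVP in the gas phase and the energies are given in electronic energy, unless something else is named; a barrier is counted from the reactant at its lowest located minimum. The optimised structures give this step a barrier of 33.1 kcal/mol in electronic energy above the reactant at its lowest located minimum at B3LYP-D3(BJ)/def2-SVP in the gas phase.

What separates the two sides once carbon monoxide has gone? The step comes with a reaction energy in electronic energy between the separate, relaxed molecules of the two sides at B3LYP-D3(BJ)/def2-SVP in the gas phase that comes to 18.8 kcal/mol.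

How far do these numbers differ from level to level? Three further levels are single points on those same optimised structures.

What does another basis set under the same functional give? Here the step has a barrier of 31.4 kcal/mol in electronic energy above the reactant at its lowest located minimum at B3LYP-D3(BJ)/6-31G(d)//B3LYP-D3(BJ)/def2-SVP in the gas phase. Going from B3LYP-D3(BJ)/def2-SVP to B3LYP-D3(BJ)/6-31G(d)//B3LYP-D3(BJ)/def2-SVP, in electronic energy in the gas phase, lowers the barrier, counted from the reactant at its lowest located minimum, by 1.6 kcal/mol. For the two sides, the calculation has a reaction energy in electronic energy between the separate, relaxed molecules of the two sides at B3LYP-D3(BJ)/6-31G(d)//B3LYP-D3(BJ)/def2-SVP in the gas phase that comes to 18.4 kcal/mol.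

What comes of another functional on that second basis set? The step now has a barrier of 35.2 kcal/mol in electronic energy above the reactant at its lowest located minimum at M06-2X/6-31G(d)//B3LYP-D3(BJ)/def2-SVP in the gas phase. Going from B3LYP-D3(BJ)/def2-SVP to M06-2X/6-31G(d)//B3LYP-D3(BJ)/def2-SVP, in electronic energy in the gas phase, raises the barrier, counted from the reactant at its lowest located minimum, by 2.1 kcal/mol. The two sides stand apart by a reaction energy in electronic energy between the separate, relaxed molecules of the two sides at M06-2X/6-31G(d)//B3LYP-D3(BJ)/def2-SVP in the gas phase that comes to 17.5 kcal/mol.

And a third functional, on the basis set of the optimisation? This time the step has a barrier of 39.8 kcal/mol in electronic energy above the reactant at its lowest located minimum at PBE0-D3(BJ)/def2-SVP//B3LYP-D3(BJ)/def2-SVP in the gas phase. Going from B3LYP-D3(BJ)/def2-SVP to PBE0-D3(BJ)/def2-SVP//B3LYP-D3(BJ)/def2-SVP, in electronic energy in the gas phase, raises the barrier, counted from the reactant at its lowest located minimum, by 6.8 kcal/mol. The two sides close the account with a reaction energy in electronic energy between the separate, relaxed molecules of the two sides at PBE0-D3(BJ)/def2-SVP//B3LYP-D3(BJ)/def2-SVP in the gas phase that comes to 26.8 kcal/mol.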